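Two bonds of the five-membered ring in `C[C:9]1=[N:2][CH2:7][CH2:1][O:8]1` have to go: C9-O8 breaks and C7-C1 breaks. No new bond is drawn between atoms that were apart. What comes out are two fragments, `C[C-:9]=[N+:2]=[CH2:7]` and `[O:8]=[CH2:1]`.

What becomes of the atoms that stay joined? O8 keeps C1, and C1-O8 rises to a double bond in the carbonyl fragment. N2 keeps both of its carbon neighbours, and N2-C7 rises to a double bond. In the drawn product N2 carries a formal positive charge and C9 a formal negative one, with the methyl group still on C9.

What does the saddle point look like? At the saddle point the reacting atoms C9, N2, C7, C1 and O8 form a ring of five atoms. The saddle point and the minima on both sides of it were optimised at B3LYP-D3(BJ)/def2-SVP; every other level named below is a single point on those geometries.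

How high is the climb out of the ring, and how does the number move when the level changes? A convention comes before the energies: what follows is electronic energy at B3LYP-D3(BJ)/def2-SVP in the gas phase wherever nothing else is named, with each barrier counted from the minimum at the reactant end of the path.

What does the geometry's own level give? The calculation gives a 68.9 kcal/mol barrier in electronic energy above the minimum at the reactant end of the path at B3LYP-D3(BJ)/def2-SVP in the gas phase.

What does the same functional give once its dispersion term is left off? The calculation then gives a 68.9 kcal/mol barrier in electronic energy above the minimum at the reactant end of the path at B3LYP/def2-SVP//B3LYP-D3(BJ)/def2-SVP in the gas phase.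

And the other functional, with its own basis set? There the calculation gives a 75.2 kcal/mol barrier in electronic energy above the minimum at the reactant end of the path at M06-2X/def2-TZVP//B3LYP-D3(BJ)/def2-SVP in the gas phase.

Where do the two fragments lie against the ring? At the geometry's own level the calculation gives a reaction energy of 66.9 kcal/mol in electronic energy between the minima at the two ends of the path at B3LYP-D3(BJ)/def2-SVP in the gas phase. The next level in the order taken above yields a reaction energy of 66.0 kcal/mol in electronic energy between the minima at the two ends of the path at B3LYP/def2-SVP//B3LYP-D3(BJ)/def2-SVP in the gas phase. The third yields a reaction energy of 73.6 kcal/mol in electronic energy between the minima at the two ends of the path at M06-2X/def2-TZVP//B3LYP-D3(BJ)/def2-SVP in the gas phase.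

How do the barriers stand against the one at the geometry's own level? According to the calculation, going from B3LYP-D3(BJ)/def2-SVP to B3LYP/def2-SVP//B3LYP-D3(BJ)/def2-SVP, in electronic energy in the gas phase, moves the barrier, counted from the minimum at the reactant end of the path, by 0.1 kcal/mol, which counts as about the same.

And the remaining level? According to the calculation, going from B3LYP-D3(BJ)/def2-SVP to M06-2X/def2-TZVP//B3LYP-D3(BJ)/def2-SVP, in electronic energy in the gas phase, raises the barrier, counted from the minimum at the reactant end of the path, by 6.3 kcal/mol.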